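In `C1COC(/[CH:9]=[CH:3]\[CH2:2][SiH3:1])O1>>C1COC([C@@H:9]([SiH3:1])[CH:3]=[CH2:2])O1`, the bond to be made is Si1-C9 and the bond to be broken is Si1-C2. The step drawn here, read from left to right, is a 1,3-silyl shift of an allylsilane. The reactant carries a five-membered cyclic acetal: two ring oxygens flank one ring carbon, and the two remaining ring atoms are methylene carbons joined to each other. The acetal carbon bears one hydrogen and the unsaturated chain. That chain starts at C9, which is bonded to the acetal carbon, holds one hydrogen and is joined by a double bond to C3. C3 holds one hydrogen and is bonded to C2, a methylene carbon. Across the double bond, the acetal carbon and C2 are drawn cis to each other. C2 bears the silyl group, whose silicon atom Si1 holds three hydrogens and has C2 as its single carbon neighbour. Si1 thus stands at one end of the three-carbon unit C2, C3, C9, and C9 at the other end is the atom that receives it. Si1-C9 forms and Si1-C2 breaks, and the silyl group keeps its three hydrogens. C2-C3 rises to a double bond, and C3-C9 drops to a single bond. The acetal ring is drawn alike on both sides, and each of its atoms keeps its bonds. In the product, C2 is the methylene end of a vinyl group, and C9 bears Si1, one hydrogen, the acetal carbon and C3: four different groups, which make C9 a stereocentre, drawn with one defined configuration. Counted from the reactant at its lowest located minimum; in this class one molecule passes through the saddle point; all at B3LYP-D3(BJ)/def2-SVP in the gas phase, the geometries and harmonic frequencies too. Added here is the change in zero-point energy, the energy that a molecule's vibrations keep even at absolute zero. A correction of -0.7 kcal/mol leads from 51.3 kcal/mol in electronic energy to 50.6 kcal/mol with zero-point energy. 145 reactions of the class are counted: their median correction is -1.1 kcal/mol, and four of five run from -1.3 kcal/mol to -0.9 kcal/mol. What to try on a further reaction of the class: take off 1.1 kcal/mol, allow a margin of 0.2 kcal/mol; at least four cases in five stayed inside that. Here: 50.2 kcal/mol with the median correction, 50.6 kcal/mol by the calculation: 0.4 kcal/mol apart, outside the margin.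

How often such an estimate holds was counted on some computed cases of the class; for further cases it may hold less often.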